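`O/[CH:3]=[CH:2]\[N:6]=[CH:5]\O`

C5-C2, C3-N6, C3-C2 and C5-N6 are the bonds to make and unmake in `O/[CH:3]=[CH:2]\[N:6]=[CH:5]\O>>O[CH:3]1[N:6]2[CH:2]1[CH:5]2O`. What changes in this step is this: a carbon-carbon bond forms, a carbon-nitrogen bond forms, a carbon-carbon double bond becomes a single bond and a carbon-nitrogen double bond becomes a single bond; the class of this step holds steps that start from one molecule, taken from a public data set and computed anew, that share one pattern of such changes with it. Of a structure only the changing bonds, and which of them have an atom in common, decide on membership; 9 non-hydrogen atoms is the largest member's size.

The starting material is one open chain of four heavy atoms, read from end to end as C3, C2, N6, C5, with a double bond at each end and the single bond C2-N6 in the middle. Each end carbon, C3 and C5, carries a hydroxyl group and one hydrogen. C2 carries one hydrogen and N6 carries none. The chain has no ring and no other substituent. Each new bond joins an end of the chain to the inner atom two places along: C5-C2 forms between a carbon and a carbon, and C3-N6 forms between a carbon and the nitrogen. C3-C2 drops to a single bond, and C5-N6 drops to a single bond. At the saddle point the reacting atoms form a ring of four atoms. The product is bicyclic, two three-membered rings sharing the N6-C2 bond, one closed by C3 and the other by C5. C3 and C5 each now bear a hydroxyl group, one hydrogen and bonds to C2 and N6; C2 bears one hydrogen and three ring bonds, and N6 bears three ring bonds.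

One level throughout, B3LYP-D3(BJ)/def2-SVP, gas phase, geometries and harmonic frequencies included; in this class one molecule passes through the saddle point; each barrier is taken from the minimum at the reactant end of the path. At absolute zero the vibrations still hold energy, the zero-point energy; its change up to the saddle point corrects the electronic barrier. This step's barrier is 76.0 kcal/mol in electronic energy and 74.2 kcal/mol with zero-point energy: a correction of -1.8 kcal/mol. 77 steps counted for the class: a median correction of -1.9 kcal/mol, four in five between -2.8 kcal/mol and -0.5 kcal/mol; this step's correction lies inside that range. The rule to carry over: electronic barrier less 1.9 kcal/mol gives the barrier with zero-point energy, within 1.4 kcal/mol for at least four in five counted steps. What the median correction gives here, 74.1 kcal/mol, misses the computed 74.2 kcal/mol by 0.1 kcal/mol: inside the margin.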